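On seeing `C=[CH:3][NH:5][C:7](C)(N)[NH2:4]`, the forecaster pictured a four-centre shift of an amino group. The forecaster reasoned that the lone pair of N4 would reach for C3 while C3 gave up N5, and that C7 would let go of N4 while tightening its bond to N5. To the forecaster, C3 should be a poor partner for the incoming nitrogen, since N5 was thought to feed electron density into the vinyl group. The forecaster argued that a ring of four atoms would force N4 to approach C3 off the ideal line while N5 was still attached. The forecaster thought that C7 would carry a developing positive character well, and that the methyl group and the spectator amino group on it would ease the loss of N4. It reasoned that the cramped four-centre geometry should nevertheless keep the barrier in the range it associated with one-step shifts of a heteroatom. The forecaster judged the step to be close to thermoneutral, so it expected a central transition state. Both changing bonds at C3 were expected to stand about midpoint between bonded and separated, and the forming bond was expected to be a little longer than the breaking one.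

The drawn structures fix the bookkeeping. In the reactant C7 bears a methyl group and three nitrogen atoms, among them N4 and N5, and N5 is bonded to the vinyl carbon C3. The products are `[H]/[N:5]=[C:7](/C)N` and `C=[CH:3][NH2:4]`. Between the two sides N4-C3 forms, N5-C3 breaks and C7-N4 breaks, while C7-N5 rises to a double bond. The reacting atoms N4, C7, N5 and C3 make up a ring of four atoms at the saddle point.

For the geometry of that ring the calculation gives N4-C3 at 1.57 Å and N5-C3 at 1.71 Å and C7-N4 at 1.69 Å at the transition state. Set side by side, N4-C3 at the transition state, 1.57 Å, is shorter than N5-C3, 1.71 Å, and N5-C3 at the transition state, 1.71 Å, and C7-N4, 1.69 Å, are about the same. The forecaster's guess that the forming bond at C3 would be a little longer than the breaking one does not hold. For what comes next, bond orders are Wiberg bond orders in the IAO basis and charges are IAO charges, at B3LYP-D3(BJ)/def2-SVP on the data set's geometries. The ring bonds at C3 carry a bond order of 0.81 for N4-C3 at the transition state and a bond order of 0.65 for N5-C3. At C7 the calculation gives a bond order of 0.67 for C7-N4 and a bond order of 1.09 for C7-N5. On how far each bond has changed: N4-C3 stands at 70% of its change in bond order, and N5-C3 stands at 44% of its change in bond order. For the third bond, C7-N4 stands at 32% of its change in bond order. Over the whole ring, on average the three forming and breaking bonds stand at 48% of their change in bond order. The charges on the two carbon atoms come out as C3 with a charge of 0.07 e and C7 with a charge of 0.34 e. The two nitrogen atoms appear as N5 with a charge of -0.53 e and N4 with a charge of -0.34 e.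

The question of height needs a convention: unless something else is named, an energy here is an electronic energy at B3LYP-D3/TZVP in the gas phase, and a barrier is counted from the reactant as the data set optimised it on its own. The saddle point and the energies, at B3LYP-D3/TZVP, come from the RGD1 data set, which assigned the saddle point to this reaction with a trained classifier and reports no path followed from it at a DFT level; ours, on the data set's geometries, are the bond orders and charges, at B3LYP-D3(BJ)/def2-SVP. For the forward step the calculation gives a barrier of 69.0 kcal/mol in electronic energy at B3LYP-D3/TZVP in the gas phase (above the reactant as the data set optimised it on its own). The balance of the two sides is a reaction energy in electronic energy at B3LYP-D3/TZVP in the gas phase (between the molecules of the two sides, each as the data set optimised it on its own) that comes to 2.7 kcal/mol. For the back reaction the calculation gives a 66.3 kcal/mol reverse barrier in electronic energy at B3LYP-D3/TZVP in the gas phase (above the separate products, each as the data set optimised it on its own).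

The verdicts go item by item. On the height: the blind forecast of 41.0 kcal/mol for the barrier in electronic energy at B3LYP-D3/TZVP in the gas phase (above the reactant as the data set optimised it on its own) was 28.0 kcal/mol too low. On the position of the saddle point: the blind forecast that the transition state would be central holds: this is a central transition state. On the forming bond: the blind forecast of 1.95 Å for N4-C3 at the transition state was 0.38 Å too long. On the breaking bond at C3: the forecast of 1.85 Å for N5-C3 was 0.14 Å too long, which counts as a hit.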